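The cyanomethyl member is `N#CC[C@@H:8]1[CH:2]=[CH:5][CH2:6][N:9]=[N:1]1>>N#CC/[CH:8]=[CH:2]\[CH:5]=[CH2:6].[N:9]#[N:1]`, and the 3-furyl member is `c1cc([C@@H:8]2[CH:2]=[CH:5][CH2:6][N:9]=[N:1]2)co1>>c1cc(/[CH:8]=[CH:2]\[CH:5]=[CH2:6])co1.[N:1]#[N:9]`.

The two reactions shown share their class: either one, taken from left to right as drawn, is a retro-Diels-Alder loss of dinitrogen from a 3,6-dihydropyridazine to a diene.

Same core in the cyanomethyl member and the 3-furyl member: the left-hand side is a single molecule, a six-membered ring holding two neighbouring nitrogens. Going round that ring: C8, C2, C5, C6, N9, N1, and back to C8. C2-C5 and N9-N1 are its double bonds as drawn, C6 is a methylene carbon, and C8 carries one hydrogen and the group. The right-hand side is two molecules, an open-chain diene and dinitrogen. The bond changes are identical in both members. Two bonds break: C8-N1 and C6-N9. C8-C2 rises to a double bond, and so does C5-C6. C2-C5 drops to a single bond. N9-N1 rises to a triple bond.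

The one thing changed is the group on C8: cyanomethyl in one member, 3-furyl in the other. The cyanomethyl member attaches it through its methylene carbon, the 3-furyl member through a ring carbon of the furan. On the left-hand side the group sits directly on an atom whose bonds change, the ring carbon C8 bonded to N1. On the right-hand side it is on that same C8, now one end of the diene.

Reactants and products keep their gas-phase structures, and the solvent model is applied to these in a single-point calculation; a difference of 1.0 kcal/mol or less is too close to call; above that, the lower reaction energy is the more negative or less positive one; for both members the reaction energy is taken between the separate, relaxed molecules of the two sides, right-hand side less left-hand side; the four reaction energies are electronic energies, computed at B3LYP-D3(BJ)/def2-SVP.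

Taken in the gas phase, the reaction energy is -31.2 kcal/mol in the cyanomethyl member's case and -36.5 kcal/mol in the 3-furyl member's, so that the 3-furyl member lies 5.3 kcal/mol lower.

The reaction energies in a conductor-like polarizable continuum model of toluene are -30.0 kcal/mol (the cyanomethyl member) and -35.1 kcal/mol (the 3-furyl member); the two differ by 5.1 kcal/mol, with the 3-furyl member the lower.

Run the 3-furyl member's reaction forwards and the cyanomethyl member's backwards, on paper: the energy of that exchange is the 3-furyl member's reaction energy less the cyanomethyl member's.

The cyanomethyl member's reaction energy shifts by +1.2 kcal/mol between the gas phase and the conductor-like model of toluene; the 3-furyl member's shifts by +1.4 kcal/mol: the difference goes from -5.3 kcal/mol to -5.1 kcal/mol, a change of 0.2 kcal/mol.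

The count for this class covers 315 pairs built from 253 reactions: by size, reaction energies shift by 1.7 kcal/mol in the median and differences change by 0.2 kcal/mol; eight in ten differences change by no more than 0.4 kcal/mol; a lower member can be named in the gas phase in 240 pairs: in the conductor-like model of toluene the same member is lower in 233, the other in none, and the call is too close in 7; that count includes this pair.

If a further pair from the class is to be judged, the difference in the gas phase serves as the estimate in the conductor-like model of toluene, to within 0.4 kcal/mol eight times out of ten; the ranking is kept in 233 of 240 ranked pairs; for a single reaction energy the median shift is 1.7 kcal/mol, two times the difference's 0.2 kcal/mol or more; what is measured is the change of medium, not the error of the continuum model.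

For this pair the rule is off by 0.2 kcal/mol, a miss within the 0.4 kcal/mol that covers eight pairs in ten; in the gas phase as in the conductor-like model of toluene, the lower reaction energy belongs to the 3-furyl member.

How often such an estimate holds was counted on some computed cases of the class; for further cases it may hold less often.

B3LYP-D3(BJ)/def2-SVP puts the gas-phase reaction energies too high: on the same geometries ωB97M-V/def2-TZVP gives -36.2 kcal/mol for the cyanomethyl member and -39.5 kcal/mol for the 3-furyl member.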